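What does this step do to its bonds, and how far is its reaction energy corrected between two kinds of energy, by the count of molecules and then by its class?

In `C[S@:8](=[O:1])[CH2:7][CH2:2]c1ccc(OC(F)(F)F)cc1>>C[S:8][OH:1].FC(F)(F)Oc1ccc([CH:2]=[CH2:7])cc1`, the sulfur S8 carries a methyl group, the oxygen O1 and the methylene carbon C7, and the neighbouring methylene carbon C2 carries the hydrogen H2 and an aryl ring. As drawn, from left to right, this step is a sulfoxide syn elimination.

The left side is one molecule, `C[S@:8](=[O:1])[CH2:7][CH2:2]c1ccc(OC(F)(F)F)cc1`, a sulfoxide with S8 as a stereocentre as drawn and with a trifluoromethoxy group para to the chain on its ring. The right side is two molecules. One is `C[S:8][OH:1]`, methanesulfenic acid, in which O1 is the oxygen of a hydroxyl group on sulfur. The other is `[CH2:7]=[CH:2]c1ccc(OC(F)(F)F)cc1`, a styrene whose vinyl group is made of C2 and C7.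

Read along the left side, the reacting atoms run in one chain: O1, S8, C7, C2, H2. The new bond joins the two ends of that chain: H2-O1 forms. C2-H2 is gone from the product side, and C7-S8 is gone as well. C2-C7 rises to a double bond, and O1-S8 drops to a single bond. With C7-S8 broken, no bond links the sulfur fragment to the carbon fragment, and S8 is no stereocentre on the right side.

A single level serves throughout, B3LYP-D3(BJ)/def2-SVP in the gas phase, for geometries and harmonic frequencies too; in this class one molecule becomes two; the two reaction energies told here are taken between the separate, relaxed molecules of the two sides, as the product side's energy less the reactant side's; free energies are for ideal gases at 298.15 K, each species at 1 atm. This step's reaction energy: 10.9 kcal/mol in electronic energy, -4.8 kcal/mol in free energy; the correction is -15.7 kcal/mol. -13.6 kcal/mol is the entropy term by itself: splitting one molecule into two trades vibration for translation and rotation; the rest of the correction, -2.1 kcal/mol, is zero-point energy and thermal enthalpy. Leaving the class aside and counting all 8,144 computed steps in which one molecule becomes two, none larger than 24 non-hydrogen atoms, the middle one of the corrections is -15.1 kcal/mol; four in five stay between -17.1 kcal/mol and -13.3 kcal/mol; for a similar step of a class not counted here: take 15.1 kcal/mol off its electronic reaction energy; margin 2.0 kcal/mol. The margin is too narrow for some kinds of splitting, though, which take off about 18 kcal/mol. In this class by itself 93 steps are counted: a median correction of -15.5 kcal/mol, with four in five from -17.1 kcal/mol to -14.4 kcal/mol; this step's own correction lies inside that range. On a further step of the class the estimate of the reaction energy in free energy is its electronic reaction energy less 15.5 kcal/mol, give or take 1.6 kcal/mol, that range's farthest reach from its median; it is the correction's spread that the margin measures: how accurate the reaction energy is at this level is another matter. Worked on this step, the rule by the count of molecules gives -4.2 kcal/mol; computed: -4.8 kcal/mol; 0.6 kcal/mol apart, inside the count's margin of 2.0 kcal/mol. Worked with the class's median, 10.9 kcal/mol less 15.5 kcal/mol comes to -4.6 kcal/mol, 0.2 kcal/mol from the computed -4.8 kcal/mol, inside the class's margin of 1.6 kcal/mol; here the class's rule comes nearer. Oxidised sulfur needs a larger basis than def2-SVP. This step's electronic reaction energy is better taken from ωB97M-V/def2-TZVP, which on the same geometries gives +18.1 kcal/mol. In free energy that makes +2.4 kcal/mol, which is uphill, not downhill.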